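Question: in `C/[C:1](=[N:2]/[C-:8]=[NH2+])[C:9]1(O)C[NH:3]1>>C[C:1]1=[C:9](O)C[NH:3][C:8](N)=[N:2]1`, which has come furthest at the transition state, the new bond from the ring nitrogen of the aziridine to the carbon that bears the formal negative charge, or the cleavage of the bond from that nitrogen to the carbinol carbon of the small ring?

Answer: the reactant `C/[C:1](=[N:2]/[C-:8]=[NH2+])[C:9]1(O)C[NH:3]1` is drawn with a three-membered aziridine ring whose hydroxyl-bearing carbon is attached to a methyl imine, and the imine nitrogen is joined to a carbon with a formal negative charge next to an iminium group. The product `C[C:1]1=[C:9](O)C[NH:3][C:8](N)=[N:2]1` is a six-membered ring with an amino group. N3-C8 forms and N3-C9 breaks.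

The Wiberg bond orders (IAO basis, at B3LYP-D3(BJ)/def2-SVP) of the bonds that change, each at the reactant end of the path, at the transition state and at the product end: N3-C8 0.01, 0.61, 1.16; N3-C9 0.96, 0.85, 0.01; C9-C1 0.96, 0.98, 1.68; C1-N2 1.67, 1.58, 1.09; as drawn, N2-C8 also goes from single to double, and the bond from C8 to the iminium nitrogen from double to single. The aziridine nitrogen stands at one end of each of the two bonds in the question, and of the bonds that form or break, N3-C8, which forms, has come furthest at the transition state, 52% of its change in bond order, and N3-C9, which breaks, least, 11%. The synchronicity at the transition state is 0.35: it is counted only over the bonds that form or break (N3-C8 and N3-C9), not over those that only change their order, and 1 would mean that all of them have gone through the same share of their change in bond order.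

In e, and once more in the order reactant end of the path, transition state, product end, the labelled atoms bear these IAO charges, at B3LYP-D3(BJ)/def2-SVP: C8 -0.03, 0.00, 0.35; N3 -0.44, -0.24, -0.35; C9 0.27, 0.29, 0.14; C1 0.06, -0.04, 0.03; N2 -0.14, -0.23, -0.42. N3 is the nitrogen of the aziridine, drawn with one hydrogen, with a ring methylene on one side and the hydroxyl-bearing carbon C9 on the other; N3 is more positive at the transition state than at either end of the path: by 0.20 e than at the reactant end, by 0.11 e than at the product end. Summed without regard to sign, the charge on the labelled atoms is smaller at the transition state than at either end of the path. Reactant end of the path, transition state, product end: in that order, the sum of the Wiberg orders of the changing bonds that end at one atom: N3 (N3-C8 and N3-C9): 0.97, 1.46, 1.17, the transition state's the highest of the three. Highest at the transition state, by 0.10 or more against both ends, in 97, neither highest nor lowest by that much in 2, lowest in 1: that is how the sum of the orders of an atom's changing bonds stands in every 100 labelled nitrogen and oxygen atoms, in the steps computed for this set as this one was, that have two or more such bonds and are more positive at the transition state than at either end of the path; N3 is among the 97 with the highest sum at the transition state. For the passage from the aziridine to the six-membered ring the calculation gives a barrier in electronic energy above the minimum at the reactant end of the path at ωB97M-V/def2-TZVP//B3LYP-D3(BJ)/def2-SVP in the gas phase that comes to 18.7 kcal/mol.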